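On seeing the structures, the forecaster thought of a shift of the carboxyl carbon from one end of a three-carbon unit to the other. The reaction in question is `[H]/N=[C:6]([C:7](=O)O)/[C:9](O)=[CH:3]\O>>N=[C:6]=[C:9](O)[CH:3](O)[C:7](=O)O`. Read off the drawing, C7 is the carboxyl carbon. In the reactant `[H]/N=[C:6]([C:7](=O)O)/[C:9](O)=[CH:3]\O` it is bonded to C6, the carbon that carries the imine nitrogen. In the product `N=[C:6]=[C:9](O)[CH:3](O)[C:7](=O)O` it is bonded to C3, the carbon that carries a hydroxyl group and a hydrogen. Between the two drawings C7-C3 forms and C7-C6 breaks. C9-C6 rises to a double bond, and C9-C3 drops to a single bond. The reacting atoms make up a ring of four atoms at the saddle point.

The forecaster reasoned that such a migration would demand a bridged arrangement with the carboxyl carbon partly bonded to both termini at once. It reasoned that the carbonyl of the migrating group could take up some electron density, but that the help would be limited. The forecaster judged the cumulated product to be less stable than the conjugated reactant, and it thought that the two hydroxyl groups would ease the demand at the termini only in part. From this a high barrier was expected. The two partial bonds were expected to be close to equal in length, with the breaking one guessed somewhat longer. The forecaster concluded that the transition state should be central.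

What the calculation gives can be taken in the same order, geometry before energy. The saddle point shows 2.06 Å for C7-C3 and 2.08 Å for C7-C6 at the transition state. A word on definitions is needed at this point: bond orders are Wiberg bond orders in the IAO basis and charges are IAO charges, at B3LYP-D3(BJ)/def2-SVP on the data set's geometries. The migrating carbon has a C7-C3 bond order of 0.36 at the transition state and a C7-C6 bond order of 0.33. The three-carbon backbone shows a C9-C6 bond order of 1.14 and a C9-C3 bond order of 1.18. On how far each of the two bonds to C7 has come: C7-C3 has made 39% of its change in bond order, and C7-C6 has made 64% of its change in bond order. The calculation also gives a synchronicity of 0.76 at the transition state. The charges it gives are 0.51 e on C7 at the transition state and -0.12 e on C3.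

For the energies a convention has to be fixed: energies are given in electronic energy at B3LYP-D3/TZVP in the gas phase, unless something else is named, and a barrier is counted from the reactant as the data set optimised it on its own. The RGD1 data set gives the energies, at B3LYP-D3/TZVP; ours, on the set's geometries, are the bond orders and charges, at B3LYP-D3(BJ)/def2-SVP; the set assigned the saddle point to this reaction with a trained classifier, and it reports no path followed from it at a DFT level. What is and is not shown about the link between this saddle point and the two sides is contained in that statement. The calculation gives a barrier in electronic energy at B3LYP-D3/TZVP in the gas phase (above the reactant as the data set optimised it on its own) that comes to 83.1 kcal/mol. For the balance between the two sides it gives an 11.2 kcal/mol reaction energy in electronic energy at B3LYP-D3/TZVP in the gas phase (between the molecules of the two sides, each as the data set optimised it on its own). For the back reaction it gives a reverse barrier in electronic energy at B3LYP-D3/TZVP in the gas phase (above the product as the data set optimised it on its own) that comes to 71.9 kcal/mol.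

The verdicts can now be set down item by item. On the forming bond: the blind forecast of 2.05 Å for C7-C3 at the transition state came out 0.01 Å too short, which counts as a hit. On the breaking bond: the forecast of 2.15 Å for C7-C6 came out 0.07 Å too long, which counts as a hit. On the position of the saddle point: the blind forecast that the transition state would be central holds: this is a central transition state. On the height of the barrier: the blind forecast of 45.0 kcal/mol for the barrier in electronic energy at B3LYP-D3/TZVP in the gas phase (above the reactant as the data set optimised it on its own) came out 38.1 kcal/mol too low.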